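`C[Si](C)(C)[C@H:2]1[C:4](=O)[CH:3]=[C:9]1Br>>C[Si](C)(C)/[CH:2]=[C:9](\Br)[CH:3]=[C:4]=O`

`COC[C:9]1=[CH:3][C:4](=O)[C@@H:2]1[Si](C)(C)C>>COC/[C:9]([CH:3]=[C:4]=O)=[CH:2]\[Si](C)(C)C`

The two reactions drawn here belong to one class: read from left to right, each is an electrocyclic ring opening of a cyclobutenone to a vinylketene.

The single change between the two structures is the group on C9: a bromine atom in the bromo member, a methoxymethyl group in the methoxymethyl member. The rest of the drawing is common to both. Each reactant is a four-membered carbocycle with a ketone carbonyl and a ring double bond. In both members C4 carries the carbonyl oxygen, and C3 carries one hydrogen and is double-bonded to C9. C2, the saturated ring atom, carries one hydrogen and a trimethylsilyl group and is bonded to both C4 and C9. The bond that breaks is C4-C2, and the ring opens there. In the same step, C4-C3 rises to a double bond, C9-C2 rises to a double bond and C3-C9 drops to a single bond. The changed group sits on C9. That atom is next to C2, one end of the bond that breaks, and it is itself an end of C9-C2 and of C3-C9. Each product is an open-chain vinylketene: C4 is the ketene carbon, double-bonded to oxygen and to C3, and the silyl group stands on the alkene carbon C2.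

The zero of both barriers is the reactant at its lowest located minimum; the barriers are given in electronic energy, all of them at B3LYP-D3(BJ)/def2-SVP; one set of geometries, from the gas phase, serves both media; a gap is called only where it is larger than 1.0 kcal/mol.

The barriers in the gas phase are 22.5 kcal/mol for the bromo member and 26.0 kcal/mol for the methoxymethyl member; the bromo member's is the lower by 3.5 kcal/mol.

In a conductor-like polarizable continuum model of toluene the barrier is 23.3 kcal/mol for the bromo member and 26.9 kcal/mol for the methoxymethyl member: the two lie 3.6 kcal/mol apart, and the bromo member has the lower barrier.

Between the gas phase and the conductor-like model of toluene the two barriers move by +0.8 kcal/mol (the bromo member) and +0.9 kcal/mol (the methoxymethyl member); the methoxymethyl member's barrier less the bromo member's makes a gap of +3.5 kcal/mol before the change and of +3.6 kcal/mol after, a move of 0.1 kcal/mol.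

For the 350 pairs counted in this class, which 307 reactions make up, the sizes of the moves have these medians: 0.8 kcal/mol for a barrier, 0.2 kcal/mol for a gap; for eight of ten gaps the move is 0.4 kcal/mol or less; the order that is called in the gas phase, in 237 pairs, stands in the conductor-like model of toluene in 224, is turned round in none and is too close to call in 13; this pair is one of those counted.

Should a further pair of this class come up, the gap in the conductor-like model of toluene is estimated as the gap in the gas phase, plus or minus 0.4 kcal/mol in eight cases of ten; a single barrier is another matter: its median move, 0.8 kcal/mol, is at least twice the gap's, 0.2 kcal/mol; what is counted is what the change of medium does to a pair's gap, not the error of the continuum model.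

The gap of this pair moves by 0.1 kcal/mol, which lies within the 0.4 kcal/mol that covers eight cases of ten; the bromo member has the lower barrier in the gas phase and in the conductor-like model of toluene alike: the order holds.

How often such an estimate holds was counted on some computed cases of the class; for further cases it may hold less often.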